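`c1([cH:4][c:5](-[c:7]2[c:9](ccc(C)[cH:6]2)[CH3:8])[n:10]([CH3:3])n1)-c1ccc(cc1)O`

The rings first: a pyrazole sits in the middle, a phenol ring hangs off the carbon beside its unsubstituted nitrogen, and a benzene ring carrying methyl groups hangs off C5 of the pyrazole, joined through C7-C5. Here is the drawing: `c1([cH:4][c:5](-[c:7]2[c:9](ccc(C)[cH:6]2)[CH3:8])[n:10]([CH3:3])n1)-c1ccc(cc1)O`. The bond to watch is C7-C5, the single bond between the benzene ring and the pyrazole. No bond forms or breaks: this is the passage of two joined aromatic rings through one plane. For these notes I treat the pyrazole and its phenol as a single block, with the benzene ring spinning against it. Both energies and geometries are those of the neural network potential OrbMol v2. Next to the axis, C6 bears a hydrogen, C9 bears a methyl group, C4 bears a hydrogen and N10 bears a methyl group. Going through the plane brings C9 past C4 and C6 past N10.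

That leaves me some questions. Which edge gets tighter at the top, the methyl on C9 against the hydrogen on C4, or the hydrogen on C6 against the methyl on N10? Does the axis bond stretch, and does the angle at C5 open up? How far above the start does the top sit, and do the start and finish come out level?

The twist of one ring against the other is about 65° at the outset, 0° at the top and about 60° at the finish. The torsion angle C9-C7-C5-N10 is 180° at the top. On the edge where C9 faces C4, the closest contact at the top is H8···H4 at 2.04 Å. At the top, where C6 meets N10, H6···H3 is down to 2.01 Å. At the top C7-C5 comes to 1.49 Å; it is 1.48 Å at the outset and 1.48 Å at the finish. The angle C7-C5-C4 is 131° at the outset, 130° at the top and 131° at the finish. Those numbers settle the geometry questions. The potential imitates ωB97M-V in def2-TZVPD. With the shape done, the energies come next, read at the same points. Gas-phase electronic energy is meant, counted from the starting form, unless noted. The top is a saddle point 7.9 kcal/mol above the start in electronic energy. The same passage carries a barrier of 10.4 kcal/mol in free energy at 298 K, low modes treated after Grimme. The barrier is that of one starting conformer. The end minus the start comes to 0.0 kcal/mol in electronic energy, and the two count as level. The free energy of the step at 298 K comes to 0.1 kcal/mol. A second flat form, C9 beside N10, was left out.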